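Student: What has to happen to the bonds when the trifluoromethyl radical meets this substrate, drawn here as `[C@H]12[C@@H]3OC(=O)[C:4]([C@@H]3CC=C(C)[C@]2([C@H]2O[C@]1(C)C2)O)=[CH2:6].F[C:3](F)F>>CC1[C@@]2([C@H]([C@]3(C)O[C@H]2C3)[C@@H]2OC([C:4]([C@@H]2CC=1)[CH2:6][C:3](F)(F)F)=O)O`?

Tutor: Let us read the drawing atom by atom. C6-C3 has to form, and no bond has to break as drawn. C6-C4 becomes a single bond. What happens here is an attack of a carbon radical on the methylene end of an alkene that bears a carbonyl group. Now look at the neighbours of the reacting atoms. C3 carries three fluorine atoms and the unpaired electron. C6 carries two hydrogens and nothing else besides C4. C4 is a ring atom, and it is bonded to the carbonyl carbon of the ester group. In the product, the unpaired electron is drawn on C4, right beside that carbonyl carbon, and C6 links C4 to the new trifluoromethyl group.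

So there are three things to ask. How far apart are C6 and C3 in the transition structure? How much has the double bond stretched there? And how high does the barrier lie?

Begin with the double bond as drawn, which has C6-C4 at 1.32 Å at the reactant end. The calculation then has a C6-C4 distance of 1.34 Å at the saddle, alongside C6-C3 measuring 2.45 Å at the saddle point. In the optimised structure on the other side, we meet C6-C3 measuring 1.52 Å in the path's last minimum, with C6-C4 at 1.48 Å at the path's product end.

Now for the energies: the measure is gas-phase free energy (298 K and 1 atm, Grimme's treatment of low modes), from the complex of both partners. The geometries and energies stem from a neural network potential, OrbMol v2. The climb to the transition state comes out as a 3.7 kcal/mol barrier. And where does the step end? The addition carries a -37.7 kcal/mol reaction energy between the path's two minima. Just one starting arrangement and conformer of the partners was followed. The potential approximates ωB97M-V/def2-TZVPD.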